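What sits on the reacting atoms in `CC(C)[N:9]=[N+:2]=[N-:3].O=[N+]([O-])[C:8]1=[CH:4]CCC1>>CC(C)[N:9]1[N:2]=[N:3][C@:8]2([N+](=O)[O-])CCC[C@H:4]12`? N9 carries the isopropyl group, and N3 is the bare end of the three-nitrogen chain. C8 carries the nitro group, C4 carries one hydrogen, and both stand in a five-membered ring of carbons. What has to change? Two bonds form, N9-C4 and N3-C8, and they close a second ring of five atoms onto the first. C4-C8 drops to a single bond, and N9-N2 drops to a single bond as well.

The step drawn here, read from left to right, is a 1,3-dipolar cycloaddition of an azide to an alkene.

What could be said of the climb from the structures alone? The forecaster reasoned that the nitro group would pull electron density out of the double bond. It expected the filled azide orbital, which it mistakenly took to be largest at N3 rather than at the substituted nitrogen N9, to meet the empty alkene orbital, largest at C4. On that mistaken premise, the drawn pairing of N3 with C8 should be the electronically poorer orientation and should cost energy. The forecaster argued that N9 with its isopropyl group would have the gentler approach to C4. The forecaster thought that the trisubstituted double bond in its ring and the new fully substituted carbon would raise the barrier. Two sigma bonds replacing two pi bonds should make the step clearly downhill. That gain should be tempered by the lost conjugation between the nitro group and the double bond and by the new fused skeleton.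

How high is the saddle point, then? Here the level is ωB97M-V/def2-TZVP//B3LYP-D3(BJ)/def2-SVP in the gas phase, energies are told in electronic energy and a barrier is measured from the separated molecules, save where something else is named. The two molecules must clear a barrier of 12.8 kcal/mol above the separated molecules, in electronic energy at ωB97M-V/def2-TZVP//B3LYP-D3(BJ)/def2-SVP in the gas phase. For this climb, the blind forecast of 20.0 kcal/mol for the barrier in electronic energy above the separated molecules at ωB97M-V/def2-TZVP//B3LYP-D3(BJ)/def2-SVP in the gas phase turned out 7.2 kcal/mol too high.

How much of that figure belongs to the choice of method? Level after level on the same structures (the saddle point and the minima on both sides, from B3LYP-D3(BJ)/def2-SVP), the barrier in electronic energy above the separated molecules in the gas phase reads 7.2 kcal/mol at B3LYP-D3(BJ)/def2-SVP, 15.1 kcal/mol at M06-2X/def2-TZVP, 6.8 kcal/mol at PBE0-D3(BJ)/def2-SVP, 11.4 kcal/mol at PBE0-D3(BJ)/def2-TZVP and 12.8 kcal/mol at ωB97M-V/def2-TZVP. How far does each of them stand from the level that made the geometries? In electronic energy in the gas phase, the change from B3LYP-D3(BJ)/def2-SVP to M06-2X/def2-TZVP//B3LYP-D3(BJ)/def2-SVP raises the barrier, counted from the separated molecules, by 7.9 kcal/mol. Staying with the same structures, in electronic energy in the gas phase, the change from B3LYP-D3(BJ)/def2-SVP to PBE0-D3(BJ)/def2-SVP//B3LYP-D3(BJ)/def2-SVP moves the barrier, counted from the separated molecules, by 0.4 kcal/mol: the two values count as about the same. Once more on these structures, in electronic energy in the gas phase, the change from B3LYP-D3(BJ)/def2-SVP to PBE0-D3(BJ)/def2-TZVP//B3LYP-D3(BJ)/def2-SVP raises the barrier, counted from the separated molecules, by 4.2 kcal/mol.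

Do the surroundings of the molecules touch the climb? Going from the gas phase to the SMD (solvation model based on density) continuum model of acetonitrile at B3LYP-D3(BJ)/def2-SVP, in electronic energy, moves the barrier, counted from the separated molecules, by 0.3 kcal/mol: the two values count as about the same. Next, going from the gas phase to a conductor-like polarizable continuum model of toluene at B3LYP-D3(BJ)/def2-SVP, in electronic energy, moves the barrier, counted from the separated molecules, by 0.7 kcal/mol: the two values count as about the same. Then, going from the gas phase to the SMD (solvation model based on density) continuum model of toluene at B3LYP-D3(BJ)/def2-SVP, in electronic energy, moves the barrier, counted from the separated molecules, by 0.2 kcal/mol: the two values count as about the same.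

Where does the step lead? The path ends with a reaction energy of -28.6 kcal/mol between the minima at the two ends of the path, in electronic energy at ωB97M-V/def2-TZVP//B3LYP-D3(BJ)/def2-SVP in the gas phase. The geometry's own level gives a reaction energy of -22.9 kcal/mol between the minima at the two ends of the path, in electronic energy at B3LYP-D3(BJ)/def2-SVP in the gas phase. The step delivers a reaction energy of -33.8 kcal/mol between the separate, relaxed molecules of the two sides, in electronic energy at ωB97M-V/def2-TZVP//B3LYP-D3(BJ)/def2-SVP in the gas phase. The blind forecast of -25.0 kcal/mol for the reaction energy in electronic energy between the separate, relaxed molecules of the two sides at ωB97M-V/def2-TZVP//B3LYP-D3(BJ)/def2-SVP in the gas phase turned out 8.8 kcal/mol too high.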